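Student: Which groups sit on the reacting atoms of this step, and which bonds are new on the product side?

Tutor: Let us read them off the drawing, one side at a time: `Fc1cccc([C:8]#[N+:1][O-:2])c1.CCO[C:4]#[CH:3]>>CCO[c:4]1[c:8](-c2cccc(F)c2)[n:1][o:2][cH:3]1`. The step drawn here, read from left to right, is a 1,3-dipolar cycloaddition of a nitrile oxide to an alkyne.

On the left stand two molecules. The nitrile oxide is the chain C8, N1, O2: C8 is triple-bonded to N1, and N1 is singly bonded to O2. N1 carries a formal positive charge and O2 a formal negative charge. C8 carries a phenyl ring with a fluorine at the meta position, while N1 and O2 carry no further group. The alkyne is ethoxyacetylene, with C4 triple-bonded to C3. C4 carries the ethoxy group through its oxygen, and C3 carries a single hydrogen.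

On the right stands one molecule, an isoxazole: a ring of five atoms in the sequence O2, N1, C8, C4, C3, with no formal charges. Two bonds are new there, and each links an atom of the nitrile oxide with an atom of the alkyne. C8-C4 joins the aryl-bearing carbon to the ethoxy-bearing carbon, and O2-C3 joins the oxygen to the carbon with the hydrogen. No connection between atoms is gone on the product side. C8-N1, a triple bond on the left, is a double bond in the ring, and the same goes for C4-C3. The ethoxy group and the fluorophenyl group stand on neighbouring ring atoms, C4 and C8.

The two levels differ in how the energy is computed, not in the structures: the geometries are those of B3LYP-D3(BJ)/def2-SVP; a reaction energy is the difference between the separate, relaxed molecules of the two sides; electronic energies in the gas phase are used throughout. This step's reaction energy reads -85.0 kcal/mol at B3LYP-D3(BJ)/def2-SVP and -78.4 kcal/mol at B3LYP-D3(BJ)/def2-TZVP: a shift of +6.6 kcal/mol. In this class, with 231 steps counted, the shift has a median of +6.5 kcal/mol, eight of ten from +5.4 kcal/mol to +7.7 kcal/mol; among those counted, this step lies inside that span. For a further step in this class, the estimate of the reaction energy at B3LYP-D3(BJ)/def2-TZVP is the value at B3LYP-D3(BJ)/def2-SVP plus 6.5 kcal/mol, with a margin of 1.2 kcal/mol, as far as that span reaches from the median; the margin is on the shift between the two levels alone, not on how accurate either level is. This step by the rule: -85.0 kcal/mol plus 6.5 kcal/mol comes to -78.5 kcal/mol, against -78.4 kcal/mol at B3LYP-D3(BJ)/def2-TZVP, a gap of 0.1 kcal/mol, inside the margin.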